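Here is the problem as it is set. Two molecules, each holding a carbon-nitrogen double bond, join to a four-membered ring: `C[C:8](C)=[NH:1].[H]/[N:2]=[C:5](\C)N>>C[C:8]1(C)[NH:1][C:5](C)(N)[NH:2]1`. How high is the barrier, and where does the transition state stand between the two sides? On the convention of the answer: energies are given in electronic energy at B3LYP-D3/TZVP in the gas phase, unless something else is named, and a barrier is counted from the separate reactants, each as the data set optimised it on its own. The saddle point and the energies, at B3LYP-D3/TZVP, come from the RGD1 data set, which assigned the saddle point to this reaction with a trained classifier and reports no path followed from it at a DFT level; ours, on the data set's geometries, are the bond orders and charges, at B3LYP-D3(BJ)/def2-SVP.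

Now the solution, and you begin with the drawn structures. What do you have? One reactant is `C[C:8](C)=[NH:1]`, in which C8 bears two methyl groups and is double-bonded to N1. The other reactant is `[H]/[N:2]=[C:5](\C)N`, in which C5 bears a methyl group and an amino group and is double-bonded to N2. The product is `CC1(C)NC(C)(N)N1`, a ring of four atoms in which carbon and nitrogen alternate.

Which bonds change? C5-N1 forms and N2-C8 forms. In the drawn structures C5-N2 drops to a single bond, and C8-N1 drops to a single bond as well. The four reacting atoms make up the whole ring, so the transition state is a ring of four atoms too.

What would you expect from the structures alone? A forecaster who saw no number reasoned that the amino group on C5 pushes electron density onto N2, so that N2 should be the strongest nucleophile present. The forecaster judged C8 to be the carbon that would take a nucleophile most readily. It reasoned that N1 should be a weak nucleophile and that C5 should be deactivated by its amino group. The forecaster therefore expected a shorter N2-C8 distance and a longer C5-N1 distance at the transition state. On the height, the forecaster argued that two pi systems closing in a four-centre arrangement could not overlap well, so the climb should be costly.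

How do the two new bonds look at the saddle point? The calculation gives C5-N1 at 2.17 Å and N2-C8 at 1.82 Å at the transition state. On the one distance: the forecast of 2.25 Å for C5-N1 was 0.08 Å too long, which counts as a hit. On the other distance: the forecast of 1.85 Å for N2-C8 was 0.03 Å too long, which counts as a hit.

Lengths are one description; bond orders are another, and you need to know what the words mean here: the bond orders are of Wiberg's kind, in the IAO basis and the charges are IAO charges, at B3LYP-D3(BJ)/def2-SVP on the data set's geometries. For the new bonds the calculation finds that the bond order of C5-N1 at the transition state, 0.27, is smaller than that of N2-C8, 0.53. The two former double bonds appear as C5-N2 with a bond order of 1.18 at the transition state and C8-N1 with a bond order of 1.24. On how far each new bond has come: C5-N1 has made 28% of its change in bond order, and N2-C8 has made 54% of its change in bond order. On the pair as a whole: the two forming bonds have made 41% of their change in bond order on average. The same picture carries a synchronicity of 0.68 at the transition state. Where does that place the transition state? Here the saddle point is central.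

Is charge separated around the ring? On the amidine side the calculation gives 0.40 e on C5 at the transition state and -0.57 e on N2. On the ketimine side it gives 0.30 e on C8 and -0.70 e on N1.

Now the energies. How high is the climb? The calculation gives a barrier in electronic energy at B3LYP-D3/TZVP in the gas phase (above the separate reactants, each as the data set optimised it on its own) that comes to 50.3 kcal/mol. On the barrier: the blind forecast of 38.0 kcal/mol for the barrier in electronic energy at B3LYP-D3/TZVP in the gas phase (above the separate reactants, each as the data set optimised it on its own) was 12.3 kcal/mol too low. And the balance between the two sides? The calculation gives a reaction energy in electronic energy at B3LYP-D3/TZVP in the gas phase (between the molecules of the two sides, each as the data set optimised it on its own) that comes to 8.8 kcal/mol. For the way back, ring opening to the two reactants, it gives a reverse barrier of 41.5 kcal/mol in electronic energy at B3LYP-D3/TZVP in the gas phase (above the product as the data set optimised it on its own).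

The answer: a barrier of 50.3 kcal/mol in electronic energy at B3LYP-D3/TZVP in the gas phase (above the separate reactants, each as the data set optimised it on its own); a central transition state.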